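Notes to self on this step: `C=[CH:1][N:4](N)[C@@H:5](O)[O:9]C>>N/[N:4]=[CH:5]/O.C=[CH:1][O:9]C`.

The forecaster thought of a concerted four-center rearrangement at first sight, with the vinyl group moving from nitrogen to oxygen as the hemiacetal carbon-oxygen bond came apart.

Reading the drawing for later use: N4 carries the vinyl group through C1, and it also carries an amino group and C5. C5 carries a hydroxyl group and O9, and O9 carries the methyl group. C1-O9 forms, N4-C1 and C5-O9 break, and C5-N4 rises to a double bond. The ring in play has four atoms: C1, N4, C5 and O9.

The forecaster reasoned that a four-center shift of this kind would be electronically unfavorable. That was the starting cost on its barrier. Some help from the substituents should come next. The lone pair on N4, backed by the amino group, should push density into the growing N4-C5 double bond and loosen C5-O9. The hydroxyl group on C5 should support the carbocation-like center developing there. The forecaster thought the departing O9 would then turn nucleophilic toward C1. The forecaster pictured that attack as substitution at a vinylic carbon and judged it intrinsically costly. The vinyl methylene end would offer no compensating conjugation in the four-center geometry. The forecaster weighed the costs against the help and settled on one figure for the barrier.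

For the shape of the saddle point, the forecaster reasoned that bond making and bond breaking would be coupled around one small ring. It concluded that the transition state should be central. The forecaster expected C1-O9 to be somewhat long there and N4-C1 to be stretched, with neither bond made or broken completely.

Now the computed side, and the climb comes up at once. How high is it? Energies are given in electronic energy at M06-2X/def2-TZVP//B3LYP-D3(BJ)/def2-SVP in the gas phase, unless something else is named, and a barrier is counted from the minimum at the reactant end of the path. The path has a single stage. In the calculation, keeping the structures of the saddle point and of the minima on both sides as B3LYP-D3(BJ)/def2-SVP gave them, the barrier in electronic energy above the minimum at the reactant end of the path in the gas phase is 73.5 kcal/mol at B3LYP-D3(BJ)/def2-SVP, 73.3 kcal/mol at ωB97M-V/def2-TZVP and 76.7 kcal/mol at M06-2X/def2-TZVP. The blind forecast of 46.0 kcal/mol for the barrier in electronic energy above the minimum at the reactant end of the path at M06-2X/def2-TZVP//B3LYP-D3(BJ)/def2-SVP in the gas phase was 30.7 kcal/mol too low. For the step as a whole, the computed figure is a 12.6 kcal/mol reaction energy in electronic energy between the minima at the two ends of the path at M06-2X/def2-TZVP//B3LYP-D3(BJ)/def2-SVP in the gas phase.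

Next, the ring itself, bond by bond. The optimised structures have C1-O9 measuring 1.35 Å at the product end of the path and C1-O9 measuring 1.59 Å at the transition state. The forecast of 1.95 Å for C1-O9 was 0.36 Å too long. Turning to the bond that the vinyl group leaves, the geometry gives N4-C1 measuring 1.39 Å at the reactant end of the path, then N4-C1 measuring 1.74 Å at the transition state. The forecast of 1.85 Å for N4-C1 was 0.11 Å too long, which counts as a hit. The remaining breaking bond carries no verdict of its own, and I note it for completeness: C5-O9 measuring 1.39 Å at the reactant end of the path, then C5-O9 measuring 1.74 Å at the transition state.

Now electrons, for how far each bond has come. Charges are IAO charges and bond orders are Wiberg bond orders in the IAO basis, at B3LYP-D3(BJ)/def2-SVP. The calculation assigns a bond order of 0.67 for C1-O9 at the transition state, with a bond order of 0.60 for N4-C1 and a bond order of 0.50 for C5-O9. The ring bond between nitrogen and the hemiacetal carbon shows a bond order of 1.19 for C5-N4.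

Charges, atom by atom, each pair kept side by side. The vinyl carbon appears as C1 with a charge of -0.05 e at the reactant end of the path, then C1 with a charge of 0.09 e at the transition state. For the migrating partner on the other side of the ring, the oxygen, the values are O9 with a charge of -0.38 e at the reactant end of the path, then O9 with a charge of -0.30 e at the transition state. The nitrogen comes as N4 with a charge of -0.12 e at the reactant end of the path, then N4 with a charge of -0.29 e at the transition state. The hemiacetal carbon comes as C5 with a charge of 0.37 e at the reactant end of the path, then C5 with a charge of 0.34 e at the transition state.

Progress along each bond, one at a time. C1-O9 has covered 62% of the way to its product bond order. N4-C1 has covered 48% of the way to its product bond order. C5-O9 has covered 49% of the way to its product bond order. The three forming and breaking bonds have made 53% of their change in bond order on average, and the calculation records a synchronicity of 0.91 at the transition state.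

On the look of the ring, the blind forecast that the transition state would be central holds: this is a central transition state.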